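The bonds to be made and broken carry their atom labels in the reaction as drawn: `[N-:6]=[N+:5]=[O:9].C[C:4]#[C:3]c1cccnc1>>C[c:4]1[n:6][n:5][o:9][c:3]1-c1cccnc1`. The step drawn here, read from left to right, is a 1,3-dipolar cycloaddition of nitrous oxide to an alkyne. Two molecules stand on the reactant side. Nitrous oxide is a chain of three atoms, N6, N5 and O9, drawn with two double bonds, a negative formal charge on the terminal N6 and a positive formal charge on the central N5. The other molecule is an alkyne whose triple bond joins C3 and C4. A methyl group sits on C4, and C3 carries a pyridine ring through the carbon meta to the ring nitrogen. The product side holds one molecule, an oxadiazole, in which a ring of five atoms contains all of O9, N5, N6, C4 and C3. Two bonds form: O9-C3 joins the oxygen end of the chain to the alkyne carbon bearing the pyridine ring, and N6-C4 joins the nitrogen end to the alkyne carbon bearing the methyl group. No pair of bonded atoms comes apart. O9-N5 drops to a single bond. C3-C4, a triple bond in the alkyne, is a bond of the new ring in the product. The formal charges on N6 and N5 are gone on the product side, where the oxadiazole is drawn neutral. A single level serves throughout, B3LYP-D3(BJ)/def2-SVP in the gas phase, for geometries and harmonic frequencies too; in this class two molecules become one; for both reaction energies the reactant side's energy is taken off the product side's: a difference between the separate, relaxed molecules of the two sides; each species counts as an ideal gas at 1 atm, 298.15 K. The electronic reaction energy of this step, -43.1 kcal/mol, becomes -27.1 kcal/mol in free energy: the correction amounts to +16.0 kcal/mol. By itself the entropy term is +14.0 kcal/mol: of two molecules' translation and rotation only one molecule's is left in the product; the remaining +2.0 kcal/mol of the correction comes from zero-point energy and thermal enthalpy. Class aside, over 22,021 computed steps in which two molecules become one, none larger than 28 non-hydrogen atoms, the corrections have their median at +18.1 kcal/mol; +16.1 kcal/mol to +19.7 kcal/mol holds four in five; without a class to go by, the estimate is the electronic reaction energy plus 18.1 kcal/mol, give or take 2.0 kcal/mol. The margin is too narrow for some kinds of joining, though, whose correction is only about 15 kcal/mol. The 56 steps counted for this class have their median correction at +15.6 kcal/mol, and four in five of the corrections lie between +14.5 kcal/mol and +16.6 kcal/mol; the step told here stands inside that range. The reaction energy in free energy of a further step of this class is estimated by its electronic reaction energy plus 15.6 kcal/mol, the margin being 1.1 kcal/mol, that range's farthest reach from its median; the two margins come from how far the corrections scatter; the error of the level itself is in neither. On this step, by the count of molecules alone, -43.1 kcal/mol plus 18.1 kcal/mol gives -25.0 kcal/mol, 2.1 kcal/mol from the computed -27.1 kcal/mol: outside the count's margin of 2.0 kcal/mol. By the class's median, -43.1 kcal/mol plus 15.6 kcal/mol, the estimate for this step is -27.5 kcal/mol: a gap of 0.4 kcal/mol to the computed -27.1 kcal/mol, inside the class's margin of 1.1 kcal/mol; the nearer estimate is the class's.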